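The bonds to be made and broken can be read off `C[C:3](C)=[S+:6][O-:2].C[C:8]#[C:4]C(F)(F)F>>C[C:3]1(C)[S:6][O:2][C:8](C)=[C:4]1C(F)(F)F`. As drawn, from left to right, this step is a 1,3-dipolar cycloaddition of a sulfine (a thiocarbonyl oxide) to an alkyne. Two bonds form, C3-C4 and O2-C8. Nothing on the drawn structures is lost outright: C3-S6 drops to a single bond and C4-C8 drops to a double bond.

Take the sulfine `C[C:3](C)=[S+:6][O-:2]` atom by atom. Its reacting chain runs C3, S6, O2. C3 carries two methyl groups and is doubly bonded to S6. S6 carries the formal positive charge and is singly bonded to O2, which carries the formal negative charge. The two ends of this chain, C3 and O2, are the atoms that take up the new bonds, and S6 stands between them.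

The alkyne `C[C:8]#[C:4]C(F)(F)F` has its triple bond between C4 and C8. C4 carries the trifluoromethyl group and C8 carries a methyl group. The two ends of the triple bond are unlike, so the sulfine can meet the alkyne in two orientations. The one drawn puts the carbon end of the sulfine on the alkyne carbon with the trifluoromethyl group, and the oxygen end on the alkyne carbon with the methyl group.

The product `C[C:8]1=[C:4](C(F)(F)F)[C:3](C)(C)[S:6][O:2]1` holds a new five-membered ring with sulfur and oxygen next to each other in it, and the formal charges are gone. C3 now bears four single bonds, two of them to its methyl groups. C8 now bears O2, and the ring double bond C4-C8 has the trifluoromethyl group on C4 and the methyl group on C8.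

Barriers from the separated molecules, in electronic energy, in the gas phase, on geometries optimised at B3LYP-D3(BJ)/def2-SVP. The barrier of this step: 20.0 kcal/mol at M06-2X/def2-TZVP; 19.0 kcal/mol at ωB97M-V/def2-TZVP; the move, -1.0 kcal/mol. The class's own record, 511 steps computed alike: a median move of -0.5 kcal/mol, eight of ten from -1.1 kcal/mol to +0.2 kcal/mol: this step lies inside that span. Between M06-2X/def2-TZVP and ωB97M-V/def2-TZVP the class's median move is small, -0.5 kcal/mol: on a next step of this class computed alike it is the allowance that counts: 0.7 kcal/mol around the barrier at M06-2X/def2-TZVP with the median added, as in eight of ten or more of these steps. For this step too the sum came within the allowance: 19.5 kcal/mol, 0.5 kcal/mol from its barrier at ωB97M-V/def2-TZVP.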